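`CC[CH:5]=[N+:4]=[N-:1].CCO[C:7]#[CH:6]>>CCO[C:7]1=[CH:6][C@H:5](CC)[N:4]=[N:1]1`

`CC[CH:5]=[N+:4]=[N-:1].C[C:7]#[CH:6]>>CC[C@H:5]1[N:4]=[N:1][C:7](C)=[CH:6]1`

Taken from left to right as drawn, each of the two reactions is a 1,3-dipolar cycloaddition of a diazo compound to an alkyne.

Both the ethoxy member and the methyl member have the same diazo compound on the left-hand side: a chain of C5, N4 and N1, with an ethyl group and a hydrogen on C5, a formal positive charge on N4 and a formal negative charge on N1. Its partner in each reaction is a terminal alkyne, with a hydrogen on C6 and a triple bond between C6 and C7. The right-hand side of each reaction is one neutral molecule with a ring of five atoms: C5, N4, N1, C7 and C6. That ring holds two bonds absent from the left-hand side, C5-C6 and N1-C7. C5-N4 drops to a single bond, and C6-C7 drops from a triple to a double bond. Neither formal charge remains on the right-hand side. The one group that is changed is an ethoxy group, joined through its oxygen, in the ethoxy member and a methyl group in the methyl member. It sits directly on an atom whose bonds change, C7: an alkyne carbon on the left-hand side, and on the right-hand side the ring carbon bonded to N1 and C6.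

Only the level changes; the reaction energies stay electronic and in the gas phase; structures are not part of the comparison: reactants and products are those optimised at B3LYP-D3(BJ)/def2-SVP for both levels; lower means further towards the negative; at 1.0 kcal/mol or less apart, two reaction energies are too close to call; a reaction energy is, for both members, the difference between the separate, relaxed molecules of the two sides, left-hand side subtracted from right-hand side. For the reaction energy at M06-2X/def2-TZVP the calculation returns -62.6 kcal/mol for the ethoxy member and -54.1 kcal/mol for the methyl member; the ethoxy member's reaction energy is the lower of the two, by 8.5 kcal/mol. At ωB97M-V/def2-TZVP, -67.9 kcal/mol is computed as the reaction energy of the ethoxy member, -58.9 kcal/mol as that of the methyl member: a difference of 9.0 kcal/mol, and the ethoxy member lies lower. On paper, the methyl member's reaction forwards and the ethoxy member's backwards add up to an exchange, whose energy is the methyl member's reaction energy less the ethoxy member's. From M06-2X/def2-TZVP to ωB97M-V/def2-TZVP, -5.3 kcal/mol is the shift of the ethoxy member's reaction energy and -4.8 kcal/mol that of the methyl member's; the difference between the two changes by 0.5 kcal/mol, from +8.5 kcal/mol to +9.0 kcal/mol. For this class the count runs over 566 pairs, which draw on 491 reactions: this change of level shifts a reaction energy by 5.2 kcal/mol and the difference within a pair by 0.4 kcal/mol, median sizes; in eight pairs out of ten the difference changes by at most 0.7 kcal/mol; ranking is possible at M06-2X/def2-TZVP for 446 pairs: at ωB97M-V/def2-TZVP the ranking comes out the same in 436, opposite in none, too close to call in 10; this pair is one of the pairs counted for the class. For a pair of the class that was not counted, the difference at M06-2X/def2-TZVP serves as the estimate at ωB97M-V/def2-TZVP, to within 0.7 kcal/mol eight times out of ten; the lower member stays the lower in 436 of 446 pairs that can be ranked; a difference changes by 0.4 kcal/mol in the median, a reaction energy on its own shifts by 5.2 kcal/mol: at least twice as much; the accuracy of either level is not what these counts test. This pair: a change of 0.5 kcal/mol in the difference, within the 0.7 kcal/mol that covers eight pairs in ten; the ethoxy member stays the lower member, at M06-2X/def2-TZVP and at ωB97M-V/def2-TZVP.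

How often such an estimate holds was counted on some computed cases of the class; for further cases it may hold less often.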